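`C[C:7](Cl)=[C:9]=O.CC(C)[CH:5]=[O:6]>>CC(C)[C@H:5]1[C@@:7](C)(Cl)[C:9](=O)[O:6]1`

`CC[C:7](C)=[C:9]=O.CC(C)[CH:5]=[O:6]>>CC[C@:7]1(C)[C:9](=O)[O:6][C@@H:5]1C(C)C`

The two reactions drawn here belong to one class: read from left to right, each is a [2+2] cycloaddition of a ketene with a carbonyl compound to a beta-lactone.

In both the chloro member and the ethyl member the carbonyl partner is the same aldehyde, whose carbonyl carbon C5 carries a hydrogen and an isopropyl group and is double-bonded to O6. The other partner in each is a ketene: C7 is double-bonded to C9, and C9 is double-bonded to its own oxygen. C7 carries a methyl group in both. Two bonds form in each reaction: C7-C5 joins the substituted ketene carbon to the aldehyde carbon, and C9-O6 joins the central ketene carbon to the aldehyde oxygen. C7-C9 drops to a single bond, and C5-O6 drops to a single bond. C9 keeps its double bond to the oxygen it brought. The one group that differs stands on C7, an atom that gains a bond: the chloro member has a chlorine atom there, the ethyl member an ethyl group. Each product is a four-membered lactone ring of three carbons and one oxygen. The ring runs C5, C7, C9, O6 and back to C5, with the isopropyl group on C5 and a carbonyl group at C9. In the product C7 carries the methyl group and the group that differs, and C5 and C7 are drawn as stereocentres.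

A gap is called only where it is larger than 1.0 kcal/mol; for either member a barrier is the height above the separated molecules; the geometries come from B3LYP-D3(BJ)/def2-SVP for both kinds of energy, the harmonic frequencies from the same level; all barriers here come from one level, B3LYP-D3(BJ)/def2-SVP, in the gas phase; the zero-point-corrected energy is the electronic energy plus the zero-point energy of the harmonic vibrations. In electronic energy the calculation gives 16.3 kcal/mol for the chloro member and 21.9 kcal/mol for the ethyl member; between the two lies a gap of 5.6 kcal/mol, the chloro member being the lower. The chloro member comes to a barrier of 17.6 kcal/mol in the zero-point-corrected energy, the ethyl member to one of 23.3 kcal/mol; the chloro member's is the lower by 5.7 kcal/mol. The chloro member's barrier moves by +1.3 kcal/mol from electronic energy to the zero-point-corrected energy, the ethyl member's by +1.4 kcal/mol; with its sign, as the ethyl member's barrier less the chloro member's, the gap reads +5.6 kcal/mol and then +5.7 kcal/mol: a move of 0.1 kcal/mol. For the 461 pairs counted in this class, which 357 reactions make up, a gap moves by 0.1 kcal/mol in the median where a barrier moves by 1.6 kcal/mol (sizes alone), and by 0.3 kcal/mol or less in eight pairs of ten; of the 338 pairs whose gap is called in electronic energy, the order in the zero-point-corrected energy is the same in 333, the reverse in none and too close to call in 5; the count takes in this pair too. For a further pair of this class, the gap in the zero-point-corrected energy is estimated as the gap in electronic energy, plus or minus 0.3 kcal/mol in eight cases of ten; a barrier by itself moves by 1.6 kcal/mol in the median, at least twice as far as a gap (0.1 kcal/mol); these numbers are on the change of the kind of energy alone, not on how true the harmonic treatment is. Worked on this pair: a move of 0.1 kcal/mol, within the allowance of 0.3 kcal/mol; the order of the two holds, with the chloro member the lower in electronic energy as in the zero-point-corrected energy.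

How often such an estimate holds was counted on some computed cases of the class; for further cases it may hold less often.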